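On seeing the two structures, the forecaster thought of a cycloaddition in which a four-carbon unit and a two-carbon unit would close a ring in a single event. The four-carbon unit is `C=CC(=C)Cl`, with labels `Cl[C:1]([CH:6]=[CH2:4])=[CH2:7]`. The two-carbon unit is `C=CC(=O)C(F)(F)F`, with labels `O=C(C(F)(F)F)[CH:2]=[CH2:8]`. To fix the names, partner A is `[CH2:4]=[CH:6][C:1](=[CH2:7])Cl`, which bears C1, C4, C6 and C7, and partner B is `[CH2:8]=[CH:2]C(=O)C(F)(F)F`, which bears C2 and C8. In partner A the chlorine sits on C1, an inner carbon of the chain. C1 carries the methylene end C7, and its neighbour C6 carries the other methylene end C4. In partner B the ketone group, with its trifluoromethyl group, is attached to C2, and C8 is the free methylene end. The product `O=C(C(F)(F)F)[C@@H:2]1[CH2:4][CH:6]=[C:1](Cl)[CH2:7][CH2:8]1` is a ring of six carbons as drawn. C4-C2 forms and C7-C8 forms. C6-C1 rises to a double bond. C4-C6 drops to a single bond, and C1-C7 and C2-C8 each drop to a single bond as well.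

The forecaster reasoned that the ketone with its trifluoromethyl group would make partner B strongly electron-poor. It reasoned that the chlorine would add only a weak push from partner A. The barrier was therefore expected to be on the low side for a gas-phase cycloaddition of this kind. The forecaster argued that the endo, s-cis arrangement should be among the more favourable approaches. On the geometry, the forecaster pictured two forming bonds of unequal length. It thought that C4 would interact most strongly with C2, the carbon that bears the ketone group. C4-C2 was thus expected to be the shorter and more advanced of the two new bonds. The forecaster assumed that C7-C8 would lag, since it thought of C7 as tied to the chlorine-bearing carbon and mistook C8 for the less polarised end, though C8, the β carbon of the enone, is in fact the electrophilic end. Both forming bonds were expected to remain well away from their product lengths at the saddle point. The forecaster judged that the reaction would release energy overall. From these two thoughts the forecaster inferred that the transition state would be early.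

The geometry comes before any energy. At the saddle point the reacting atoms form a ring of six atoms, endo and with the ketone's carbonyl group s-cis to the C2-C8 double bond, and the path runs in one stage. The optimised structure has C4-C2 measuring 2.70 Å at the transition state. For this contact, the forecast of 2.15 Å for C4-C2 is 0.55 Å shorter than the calculated value. At the far end of the same coordinate the calculation finds C4-C2 measuring 1.54 Å at the product end of the path. The second contact joins the two methylene ends, and the saddle point shows C7-C8 measuring 2.05 Å at the transition state. The forecast of 2.50 Å for C7-C8 is 0.45 Å longer than the calculated value. This bond too can be followed to the cyclohexene, which has C7-C8 measuring 1.54 Å at the product end of the path.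

Lengths say where the atoms stand; bond orders say how much bonding has been made. A word on definitions: the bond orders are of Wiberg's kind, in the IAO basis and the charges are IAO charges, at B3LYP-D3(BJ)/def2-SVP. By that count, the bond order of C7-C8 at the transition state, 0.47, is larger than that of C4-C2, 0.16. Within the carbon frame, the saddle point carries a C6-C1 bond order of 1.28 at the transition state, a C4-C6 bond order of 1.64 and a C1-C7 bond order of 1.42. In partner B the calculation leaves a C2-C8 bond order of 1.44. Expressed as progress, the two forming bonds have made 31% of their change in bond order on average. On the position of the saddle point along the path, the blind forecast that the transition state would be early holds: the transition state is early.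

The remaining question is how high the saddle point lies. The convention is this: unless something else is named, an energy here is an electronic energy at ωB97M-V/def2-TZVP on geometries from B3LYP-D3(BJ)/def2-SVP in the gas phase, and a barrier is counted from the separated molecules. The price of reaching the saddle-point shape can be split between the two molecules, and the electronic distortion energy of partner A at B3LYP-D3(BJ)/def2-SVP in the gas phase, 15.5 kcal/mol, is larger than that of partner B, 9.3 kcal/mol. Against these costs stands an electronic interaction energy of -19.6 kcal/mol between the two distorted partners at the transition state at B3LYP-D3(BJ)/def2-SVP in the gas phase. The whole change from reactants to the cyclohexene has a reaction energy in electronic energy between the separate, relaxed molecules of the two sides at ωB97M-V/def2-TZVP//B3LYP-D3(BJ)/def2-SVP in the gas phase that comes to -48.0 kcal/mol. With the functional and the basis set varied on one fixed geometry, the barrier in electronic energy above the separated molecules in the gas phase, always with the saddle point and the minima on both sides as optimised at B3LYP-D3(BJ)/def2-SVP, comes to 5.1 kcal/mol at B3LYP-D3(BJ)/def2-SVP, 3.7 kcal/mol at PBE0-D3(BJ)/def2-SVP, 9.6 kcal/mol at ωB97X-D/def2-SVP, 12.9 kcal/mol at ωB97X-D/def2-TZVP and 12.7 kcal/mol at ωB97M-V/def2-TZVP. As to the height, the blind forecast of 14.0 kcal/mol for the barrier in electronic energy above the separated molecules at ωB97M-V/def2-TZVP//B3LYP-D3(BJ)/def2-SVP in the gas phase lies 1.3 kcal/mol over the calculated value and counts as a hit.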